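Which bonds have to be made and broken in `COC(=O)C[C:3]1=[CH:5][CH2:7][C:1]1=O>>COC(=O)C[C:3]([CH:5]=[CH2:7])=[C:1]=O`? Reading the two sides against each other, C1-C7 breaks. No pair of atoms gains a bond that it lacked on the left. The remaining changes are changes of order: C1-C3 rises to a double bond, C5-C7 rises to a double bond, and C3-C5 drops to a single bond. The four-membered ring on the left is gone on the right. There, C3 is double-bonded to C1, C1 is double-bonded to its oxygen, and C5 and C7 make up the vinyl group on C3. The side chain with the ester group stays on C3 throughout. The step drawn here, read from left to right, is an electrocyclic ring opening of a cyclobutenone to a vinylketene.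

A careful reader asks next what any energy for this step stands on. A barrier belongs to a level, and the level of the geometries has to be known before a number means anything. The saddle point and the minima on both sides were optimised at B3LYP-D3(BJ)/def2-SVP. Every other level here is a single point on those geometries. What has to be known after that? How high is the barrier, how far does it differ from level to level, and in which direction for each level? Where do the two ends of the step lie relative to each other? One convention comes ahead of the numbers: what follows is electronic energy at B3LYP-D3(BJ)/def2-SVP in the gas phase wherever nothing else is named, with each barrier counted from the reactant at its lowest located minimum.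

What happens to the barrier when the basis set alone is exchanged? Going from B3LYP-D3(BJ)/def2-SVP to B3LYP-D3(BJ)/6-31G(d)//B3LYP-D3(BJ)/def2-SVP, in electronic energy in the gas phase, moves the barrier, counted from the reactant at its lowest located minimum, by 0.6 kcal/mol, which counts as about the same. One exchange is a single case, and a second basis set has to be asked about too. Going from B3LYP-D3(BJ)/def2-SVP to B3LYP-D3(BJ)/def2-TZVP//B3LYP-D3(BJ)/def2-SVP, in electronic energy in the gas phase, lowers the barrier, counted from the reactant at its lowest located minimum, by 1.5 kcal/mol. What of a level whose name differs in both parts? Going from B3LYP-D3(BJ)/def2-SVP to M06-2X/6-311+G(d,p)//B3LYP-D3(BJ)/def2-SVP, in electronic energy in the gas phase, raises the barrier, counted from the reactant at its lowest located minimum, by 3.0 kcal/mol.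

Those are differences, and a sceptic still wants the values themselves. What are the barriers, in the same order of levels? With the saddle point and the minima on both sides kept as optimised at B3LYP-D3(BJ)/def2-SVP, the barrier in electronic energy above the reactant at its lowest located minimum in the gas phase comes to 27.8 kcal/mol at B3LYP-D3(BJ)/def2-SVP, 28.4 kcal/mol at B3LYP-D3(BJ)/6-31G(d), 26.3 kcal/mol at B3LYP-D3(BJ)/def2-TZVP and 30.8 kcal/mol at M06-2X/6-311+G(d,p).

What of the two ends of the step, the ring on the left and the open chain on the right? Starting from the level of the geometries, the calculation has a reaction energy of -1.7 kcal/mol in electronic energy between the separate, relaxed molecules of the two sides at B3LYP-D3(BJ)/def2-SVP in the gas phase. The first exchange of basis set gives a reaction energy of 0.0 kcal/mol in electronic energy between the separate, relaxed molecules of the two sides at B3LYP-D3(BJ)/6-31G(d)//B3LYP-D3(BJ)/def2-SVP in the gas phase. The second brings a reaction energy of -3.7 kcal/mol in electronic energy between the separate, relaxed molecules of the two sides at B3LYP-D3(BJ)/def2-TZVP//B3LYP-D3(BJ)/def2-SVP in the gas phase. The last level returns a reaction energy of -0.5 kcal/mol in electronic energy between the separate, relaxed molecules of the two sides at M06-2X/6-311+G(d,p)//B3LYP-D3(BJ)/def2-SVP in the gas phase.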